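`C[C:4]1=[C:1](Br)[C@@H:6]2[O:8][C:11](=O)[C@@:9]1(C(F)(F)F)[CH:2]=[CH:3]2`

The bonds that have to go are C9-C11 and C6-O8, and both break in `C[C:4]1=[C:1](Br)[C@@H:6]2[O:8][C:11](=O)[C@@:9]1(C(F)(F)F)[CH:2]=[CH:3]2>>O=[C:11]=[O:8].C[c:4]1[c:9](C(F)(F)F)[cH:2][cH:3][cH:6][c:1]1Br`. The step drawn here, read from left to right, is a retro-Diels-Alder loss of carbon dioxide from the bicyclic adduct of a 2-pyrone and an alkyne. The reactant is bicyclic: a six-membered carbon ring carries a bridge of one oxygen atom and one carbonyl carbon. That bridge ends at C6, which bears a hydrogen, and at C9, which bears the trifluoromethyl group. Around the ring, C1 bears the bromine and C4 the methyl group; C1 and C4 are joined by a double bond, as are C2 and C3. When C9-C11 and C6-O8 break, the bridge leaves as carbon dioxide, and O8-C11 rises to a double bond. The six carbons stay behind as the ring of `Cc1c(Br)cccc1C(F)(F)F`, with bromine, methyl and trifluoromethyl on three neighbouring positions.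

The drawing leaves two things open. How high is the saddle point between the bicyclic reactant and these two products? And is that height a single number, or does it move when the structures stay fixed and the level of theory changes?

An answer needs a convention first: barriers are counted from the reactant at its lowest located minimum; unless something else is named they are given in electronic energy, in the gas phase, at ωB97M-V/def2-TZVP//B3LYP-D3(BJ)/def2-SVP. On that footing, the calculation finds a 20.7 kcal/mol barrier in electronic energy above the reactant at its lowest located minimum at ωB97M-V/def2-TZVP//B3LYP-D3(BJ)/def2-SVP in the gas phase.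

The second question keeps the same three structures and changes the level alone. Keeping the structures of the saddle point and of the minima on both sides as B3LYP-D3(BJ)/def2-SVP gave them, the barrier in electronic energy above the reactant at its lowest located minimum in the gas phase is 15.9 kcal/mol at B3LYP-D3(BJ)/def2-SVP, 15.4 kcal/mol at B3LYP/6-31G(d), 19.7 kcal/mol at ωB97X-D/def2-TZVP and 20.7 kcal/mol at ωB97M-V/def2-TZVP. Each figure can now be set against the one from the level that supplied the geometries. For the first comparison, in electronic energy in the gas phase, the change from B3LYP-D3(BJ)/def2-SVP to B3LYP/6-31G(d)//B3LYP-D3(BJ)/def2-SVP moves the barrier, counted from the reactant at its lowest located minimum, by 0.5 kcal/mol, which counts as about the same. For the second, in electronic energy in the gas phase, the change from B3LYP-D3(BJ)/def2-SVP to ωB97X-D/def2-TZVP//B3LYP-D3(BJ)/def2-SVP raises the barrier, counted from the reactant at its lowest located minimum, by 3.8 kcal/mol.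

Where does the step lead, once the saddle point is crossed? The step shows a -53.0 kcal/mol reaction energy in electronic energy between the minima at the two ends of the path at B3LYP-D3(BJ)/def2-SVP in the gas phase. It also shows a -48.1 kcal/mol reaction energy in electronic energy between the minima at the two ends of the path at ωB97M-V/def2-TZVP//B3LYP-D3(BJ)/def2-SVP in the gas phase.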